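`CC(=O)N(C)[CH:1]=[CH2:4].FC(F)(F)[C:2](=[O:8])[O:6][OH:9]`

Five bonds have to be made or broken here: C4-O9, C1-O9 and H9-O8 form, while O9-H9 and O9-O6 break. The step as drawn is `CC(=O)N(C)[CH:1]=[CH2:4].FC(F)(F)[C:2](=[O:8])[O:6][OH:9]>>CC(=O)N(C)[C@@H:1]1[CH2:4][O:9]1.FC(F)(F)[C:2]([OH:8])=[O:6]`. The step drawn here, read from left to right, is an epoxidation of an alkene by a peracid (the Prilezhaev reaction).

The alkene `[CH2:4]=[CH:1]N(C)C(C)=O` has C1 bonded to the amide nitrogen, and C4 is its methylene end. That nitrogen also carries a methyl group and an acetyl group, and both stand unchanged on the two sides of the arrow. The peracid `[O:8]=[C:2]([O:6][OH:9])C(F)(F)F` has O9 at the end of its peroxide link. O9 holds H9 and is tied to O6, O6 is tied to C2, and C2 also bears the carbonyl oxygen O8 and the trifluoromethyl group. O9 has to leave O6 and go over to the alkene, and H9 has to leave O9 and go over to O8. Both of those oxygens belong to the same molecule, so H9 stays on the peracid side. C4-C1 drops to a single bond, C2-O8 drops to a single bond, and O6-C2 rises to a double bond. On the right stand the epoxide `CC(=O)N(C)[C@@H]1CO1`, a three-membered ring of two carbons and one oxygen, and the acid `O=C(O)C(F)(F)F`.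

Unless something else is named, an energy here is an electronic energy at B3LYP-D3(BJ)/def2-SVP in the gas phase and a barrier is counted from the complex of the two partners. Bond orders are Wiberg bond orders in the IAO basis and charges are IAO charges.

Look at O9 in the calculation, with its distances to C4 and C1, and at O9-O6 and H9: the point at 1% of the stretch of the path in which the bonds change has an electronic energy at B3LYP-D3(BJ)/def2-SVP in the gas phase of 10.5 kcal/mol above the complex of the two partners, with 2.41 Å for C4-O9 (bond order 0.08), 2.59 Å for C1-O9 (0.04), 1.85 Å for H9-O8 (0.07), 0.99 Å for O9-H9 (0.78), 1.53 Å for O9-O6 (0.85). Where does the transition state lie? The transition state lies at 16% of the stretch of the path in which the bonds change. How high is the climb to it? The computed climb comes out as a 14.2 kcal/mol barrier in electronic energy above the complex of the two partners at B3LYP-D3(BJ)/def2-SVP in the gas phase, beside a 22.3 kcal/mol barrier in electronic energy above the complex of the two partners at ωB97M-V/def2-TZVP//B3LYP-D3(BJ)/def2-SVP in the gas phase. How far have the bonds come there? Early or late is judged here by the bond orders: on average the several forming and breaking bonds have come 18% of their way at the transition state (early under 40%, late over 60%), which makes it early; the place on the way, in per cent of the stretch, is a second measure.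

Which of the two new bonds to O9 has come further at that point? At the transition state, C4-O9 is further along than C1-O9. And how do the two bonds that break at O9 stand against each other there? At the transition state, O9-O6 is further along than O9-H9.

Do the bonds change together or one after the other along the path? Along the path O9-O6 changes before C1-O9, and along the path C4-O9 changes before C1-O9. Along the path O9-O6 changes before O9-H9, and along the path O9-H9 lags behind C4-O9. What about the two bonds at H9? Along the path H9-O8 and O9-H9 change together. The path runs in two stages through a single transition state, with no minimum between them.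

Now turn to C1 and H9, with C1-O9, H9-O8 and O9-H9 as the bonds to look at: the point at 75% of the stretch of the path in which the bonds change has an electronic energy at B3LYP-D3(BJ)/def2-SVP in the gas phase of 18.6 kcal/mol below the complex of the two partners, with 1.41 Å for C4-O9 (bond order 0.95), 1.96 Å for C1-O9 (0.37), 1.48 Å for H9-O8 (0.27), 1.09 Å for O9-H9 (0.58), 2.47 Å for O9-O6 (0.02). From the point at 75% of that stretch the energy has 35.0 kcal/mol yet to fall to the minimum at the product end of the path. The calculation gives a -53.6 kcal/mol reaction energy in electronic energy between the minima at the two ends of the path at B3LYP-D3(BJ)/def2-SVP in the gas phase.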